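`c1ccc[c:2](c1)[C:1]([N:4]([CH3:5])[c:3]1c2c(Cl)cc(Cl)cc2[nH]c1C(=O)O)=[O:6]`

Around the bond that interests us we find a benzoyl group on one end and, on the other, a methyl group and an indole ring. That ring bears a carboxylic acid beside C3 and chlorines on its benzene ring, with one of them facing C3 across the ring fusion. Let us put it on the board.

`c1ccc[c:2](c1)[C:1]([N:4]([CH3:5])[c:3]1c2c(Cl)cc(Cl)cc2[nH]c1C(=O)O)=[O:6]`

C1 carries O6 and C2, the first atom of a phenyl ring, and N4 carries C3 and the methyl carbon C5. The moving part is C1-N4. No bond forms or breaks: this is a rotation about the carbon-nitrogen bond in an N-aryl amide. In the starting form C3 stands on the side of O6, and in the final form C5 does. The energies and geometries were produced by OrbMol v2 (a neural network potential). Before we look at any result, we hear the forecast.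

The forecaster, given the structures, the kind of step and a remark on the starting form and no number, reasoned that C1-N4 was a tertiary amide bond whose partial double bond had to break on turning. It judged that the electron-poor dichlorinated indole sat nearly perpendicular to the amide plane, hemmed in by the neighbouring acid and the peri chlorine, and competed little for the nitrogen lone pair. The benzoyl group's conjugation and the tertiary crowding, it thought, already weakened the amide resonance, which pointed to a barrier below that of simple dialkyl amides. It recalled that such amides normally favoured both rings facing each other with C5 beside O6, which was the end state here. The start, it reasoned, put the indole beside O6, where the acid could donate a hydrogen bond to the amide oxygen, and in the gas phase that bond looked strong enough to outweigh the usual preference and leave the step uphill. It added that this hydrogen bond had to break on the way to the saddle, nudging the barrier up, though the acid might partly reattach to the pyramidalised nitrogen lone pair there. At the saddle, it pictured the lost resonance stretching C1-N4.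

Now we turn to the outcome. OrbMol v2 imitates ωB97M-V in def2-TZVPD. We take the energies first. The scale is gas-phase electronic energy, from the first minimum. We find a climb of 17.3 kcal/mol to the saddle point. The barrier rests on a single starting conformer. The guess for the barrier, 15.0 kcal/mol, was 2.3 kcal/mol too low. Counted from the start, the final form is 3.5 kcal/mol lower. On the end minus the start the forecaster offered 3.0 kcal/mol, which is 6.5 kcal/mol too high. We also read off a barrier of 20.8 kcal/mol for the way back.

Now the axis itself. At the top of the barrier C1-N4 comes to 1.45 Å; it is 1.38 Å in the starting form and 1.38 Å in the final form. The guess for the axis at the saddle point, 1.44 Å, proved 0.01 Å too short. What happens at nitrogen and at the carbonyl? The sum of the three bond angles at N4 moves from 359° through about 340° at the top of the barrier to 357°, and C1-O6 moves from 1.22 Å through 1.20 Å at the top of the barrier to 1.21 Å. On the benzoyl side, in the starting form C1-C2 is 1.50 Å, at the top of the barrier 1.49 Å, in the final form 1.50 Å, and C1-C2 turns as well on the way. How do C3 and C5 travel around O6? The torsion angle O6-C1-N4-C5 reads 62° at the top of the barrier, against about 165° in the starting form and about 0° in the final form. In the starting form the torsion angle O6-C1-N4-C3 is about -5°, at the top of the barrier -70°, in the final form about -160°. At the top of the barrier C3 and C5 straddle the carbonyl plane and lean toward O6. Is there another road for the turn? Just one of the two ways over the top was followed.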